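Read the groups off the drawing: in `C=CC[C@@H]1C[C@@H:3]2[CH:5]=[N:2][C@@:7]1(C)[N:1]=[N:4]2>>C=CC[C@@H]1C[CH:3]=[CH:5][N:2]=[C:7]1C.[N:4]#[N:1]`, a methyl group sits on C7, one hydrogen each sits on C3 and C5, and an allyl group sits on the ring carbon next to C7. The step drawn here, read from left to right, is a retro-Diels-Alder loss of dinitrogen from the bicyclic adduct of an azine and an alkene.

What does the reactant look like? It is a bicycle with C3 and C7 as its bridgeheads, and three bridges of two atoms each join them. One bridge is C5 and N2, double-bonded to each other. The second is N1 and N4, also double-bonded to each other. The third is saturated: a methylene group on C3 and the allyl-bearing carbon on C7. Every ring of the bicycle has six atoms. C3 is bonded to C5, to N4 and to that methylene group; C7 is bonded to N2, to N1 and to the allyl-bearing carbon.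

Which bonds must change? Two bonds break, C7-N1 and N4-C3, and these are the two that tie the nitrogen bridge to the bridgeheads. N1-N4 rises to a triple bond, and that pair of atoms stands free as dinitrogen. In the bridge that stays, C7-N2 rises to a double bond, C5-N2 drops to a single bond, and C3-C5 rises to a double bond.

Does the allyl group take part? Its carbon-carbon double bond carries no label and stands as drawn on both sides, and so does the stereocentre that bears it.

What is new at the end? One ring of six atoms, with one nitrogen in it, stands beside the dinitrogen. C7 now bears its methyl group on the carbon end of a carbon-nitrogen double bond, and C3 and C5 each bear one hydrogen on a carbon-carbon double bond.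

Both barriers count from the reactant at its lowest located minimum, at B3LYP-D3(BJ)/def2-SVP, with geometries and harmonic frequencies of that level, as an ideal gas at 298.15 K and 1 atm; in this class one molecule passes through the saddle point. From electronic to Gibbs free energy a barrier adds three changes: zero-point energy, thermal enthalpy, and entropy times minus the temperature. 7.2 kcal/mol in electronic energy, 4.6 kcal/mol in free energy: a correction of -2.6 kcal/mol. By itself the entropy term is -0.9 kcal/mol: on one molecule's way to the saddle point, translation and nearly all rotation stay as they were. 214 reactions of the class are counted: their median correction is -2.2 kcal/mol, and four of five run from -2.4 kcal/mol to -1.9 kcal/mol; here it lies under that range. What to try on a further reaction of the class: take off 2.2 kcal/mol, allow a margin of 0.3 kcal/mol; at least four cases in five stayed inside that. Here: 5.0 kcal/mol with the median correction, 4.6 kcal/mol by the calculation: 0.4 kcal/mol apart, outside the margin.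

How often such an estimate holds was counted on some computed cases of the class; for further cases it may hold less often.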